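How far must a hydrogen have left its nitrogen before a neighbouring carbanion carbon can claim it?

The reactant `O=C[N+](=[CH:4][NH2:5])[CH2-:8]` carries a formally negative methylene carbon, C8, on a formally positive nitrogen. That same nitrogen is doubly bonded to C4, and C4 bears the amino nitrogen N5 with the hydrogen H5. A formyl group sits on the central nitrogen as well and keeps its place in the product `[H]/[N:5]=[CH:4]/N(C=O)[CH3:8]`.

Which bonds change? N5-H5 breaks and C8-H5 forms, so the methylene group becomes a methyl group. In the drawn structures C4-N5 rises to a double bond, the bond between C4 and the central nitrogen drops to a single bond, and the formal charges are gone in the product.

What shape does the transfer take? H5, N5, C4, the central nitrogen and C8 make up the ring of five atoms at the transition state.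

Bond orders (Wiberg, IAO basis) and IAO charges are ours, at B3LYP-D3(BJ)/def2-SVP on the geometries of the data set of Grambow, Pattanaik and Green, as is any energy named at that level. The saddle point and the energies at B97-D3/def2-mSVP are that set's own: electronic energies in the gas phase, each side as the set optimised it. The set checked that the motion of the imaginary mode fits the bonds that change, and it reports no path followed down from the saddle point. In the set the step runs the other way round, from the side told here as the product; the barrier at the set's level is counted from the set's own energies of the saddle point and of the side told here as the reactant.

How long are the two bonds to H5 at the saddle point? The optimised structure has N5-H5 at 1.11 Å and C8-H5 at 1.83 Å at the transition state. For scale, the calculation finds N5-H5 measuring 1.03 Å in the reactant, and the finished methyl group shows C8-H5 measuring 1.10 Å in the product.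

How much of the bonding has changed hands? On the breaking bond, N5-H5 has made 20% of its change in bond order at the transition state. On the forming bond, C8-H5 has made 19% of its change in bond order. The bond next to them has a bond order of 1.42 for C4-N5.

Which side does the saddle point look like? By these shares, the transition state is early.

Does the charge on the accepting carbon differ between the two pictures? The analysis assigns C8 with a charge of -0.51 e in the reactant and C8 with a charge of -0.54 e at the transition state.

What kind of motion marks the saddle point? The frequencies include a single imaginary frequency of 524i cm-1.

How high is the climb? The computed result is a barrier of 1.2 kcal/mol above the reactant.

How do the two sides compare? The step comes with a -51.5 kcal/mol reaction energy.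

And the way back? The back reaction faces a reverse barrier above the product that comes to 52.7 kcal/mol.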